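The forecaster thought at once of a loss of molecular hydrogen from one carbon. In `C[C@@H]1OC[O:3][CH2:7]1` the carbon C7 carries H7a and H7b and is joined to the ring oxygen O3. Both C7-H7a and C7-H7b break, H7a-H7b forms, and the ring stays closed, which gives `C[C@@H]1OC[O+:3]=[C-:7]1` and `[H][H]`.

What would help such a step? The forecaster reasoned that a lone pair of O3 would give into the empty orbital on the divalent C7. It thought that this help would come only at the very end of the path.

How high should the barrier be? The forecaster argued that two strong bonds to hydrogen would have to be given up against only a developing bond between the hydrogens. It expected the barrier to be a costly one, and it expected the oxygen to bring it somewhat below that of a plain hydrocarbon carbon.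

Where on the path should the saddle point lie? The forecaster held that so costly a step should have its transition state on the product side. It expected the two hydrogens to be close to their final separation there, and it expected C7-H7a to be stretched well beyond its starting length.

Now the geometry from the calculation. The three reacting atoms form a ring of three, and the path has a single stage. At the start the calculation gives a C7-H7a distance of 1.10 Å at the reactant end of the path and a C7-H7b distance of 1.11 Å. The saddle point shows 0.96 Å for H7a-H7b and 1.26 Å for C7-H7a and 1.81 Å for C7-H7b at the transition state. For free hydrogen at the far side the calculation gives an H7a-H7b distance of 0.76 Å at the product end of the path.

How far have the bonds changed? A word on terms is needed: by bond order is meant the Wiberg bond order in the IAO basis, by charge the IAO charge. The calculation finds C7-H7a with a bond order of 0.55 at the transition state and C7-H7b with a bond order of 0.47, beside H7a-H7b with a bond order of 0.39. The bond to oxygen takes part as well, and the calculation gives C7-O3 with a bond order of 1.25. The help from O3 thus sets in earlier on the path than the forecaster expected. Over the whole set, the three forming and breaking bonds have made 44% of their change in bond order on average.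

What does the step cost? The convention for energies: unless something else is named, an energy here is an electronic energy at B3LYP-D3(BJ)/def2-SVP in the gas phase, and a barrier is counted from the minimum at the reactant end of the path. The calculation gives an 84.2 kcal/mol barrier in electronic energy above the minimum at the reactant end of the path at B3LYP-D3(BJ)/def2-SVP in the gas phase. For the step as a whole it gives a reaction energy of 71.4 kcal/mol in electronic energy between the minima at the two ends of the path at B3LYP-D3(BJ)/def2-SVP in the gas phase.

The guesses can now be taken one at a time. On the height: the blind forecast of 83.0 kcal/mol for the barrier in electronic energy above the minimum at the reactant end of the path at B3LYP-D3(BJ)/def2-SVP in the gas phase came out 1.2 kcal/mol too low, which counts as a hit. On the pair of hydrogens: the blind forecast of 0.95 Å for H7a-H7b at the transition state came out 0.01 Å too short, which counts as a hit. On the carbon-hydrogen bond that was asked about: the forecast of 1.55 Å for C7-H7a came out 0.29 Å too long. On the place of the saddle point: the blind forecast that the transition state would be late does not hold: the saddle point is central.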